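`COC[C:5]1=[CH:2][C@H:3](c2ccccc2)[S:7](=O)(=O)[CH2:9]1`

Start with what sits on the atoms that react. C3 carries a phenyl group and one hydrogen, and it is bonded to S7. C9, the other carbon on S7, is a plain methylene with two hydrogens. Beside C9 stands C5, which bears a methoxymethyl arm and a double bond to C2, and C2 carries one hydrogen. S7 holds two oxygens. You can trace all of this in `COC[C:5]1=[CH:2][C@H:3](c2ccccc2)[S:7](=O)(=O)[CH2:9]1`, a five-membered ring of S7, C3, C2, C5 and C9.

Which bonds have to change? Both C3-S7 and C9-S7 break, and sulfur dioxide leaves. C3-C2 rises to a double bond, C5-C9 rises to a double bond, and C2-C5 drops to a single bond. Written out with labels for the Z-alkene, the change is `COC[C:5]1=[CH:2][C@H:3](c2ccccc2)[S:7](=O)(=O)[CH2:9]1>>COC[C:5](/[CH:2]=[CH:3]\c1ccccc1)=[CH2:9].O=[S:7]=O`.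

Where is the fork, then? Each path changes the same bonds, and the two go by the names of their alkenes. One path ends in the Z-alkene `C=C(/C=C\c1ccccc1)COC`, the other in the E-alkene `C=C(/C=C/c1ccccc1)COC`.

What would you expect from the structures alone? The forecaster reasoned that the whole question would sit on C3. It reasoned that the two carbons on S7 would twist as the ring opens, and that C9 would give the same methylene end either way. A phenyl group swinging outward should give the E-alkene. A phenyl group swinging inward should give the Z-alkene. The forecaster mistakenly argued that an inward phenyl, which in fact swings towards the C9 methylene, would have to pass close to the hydrogen on C2 and the methoxymethyl arm on C5. It thought that an outward phenyl would stay away from both (again a mistake, as that phenyl ends up cis to the hydrogen on C2) and could begin to conjugate with the new double bond. The forecaster expected that the E-alkene path would have the clearly lower barrier. It also guessed a figure for the gap between the two barriers.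

Time for the energies, and one convention: barriers are counted from the reactant at its lowest located minimum; unless something else is named they are given in electronic energy, in the gas phase, at ωB97M-V/def2-TZVP//B3LYP-D3(BJ)/def2-SVP. The blind forecast that the E-alkene path would have the lower barrier holds: the barrier in electronic energy above the reactant at its lowest located minimum at ωB97M-V/def2-TZVP//B3LYP-D3(BJ)/def2-SVP in the gas phase on the Z-alkene path, 34.7 kcal/mol, is higher than that on the E-alkene path, 29.0 kcal/mol. Now the size of the gap: the blind forecast of 4.0 kcal/mol for the gap by which the E-alkene path would lie below the other, both barriers taken in electronic energy above the reactant at its lowest located minimum at ωB97M-V/def2-TZVP//B3LYP-D3(BJ)/def2-SVP in the gas phase, came out 1.7 kcal/mol too small, which counts as a hit.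

Where does the calculation leave the fork? The E-alkene path is favoured over the Z-alkene path, of the paths computed, and the barrier in electronic energy above the reactant at its lowest located minimum at ωB97M-V/def2-TZVP//B3LYP-D3(BJ)/def2-SVP in the gas phase of the Z-alkene path lies 5.7 kcal/mol above that of the E-alkene path.

What do the two transition states look like? You need one definition first: by bond order is meant the Wiberg bond order in the IAO basis, by charge the IAO charge, at B3LYP-D3(BJ)/def2-SVP. Begin with where each saddle point sits on its path. The transition state is central in both paths. The two paths are about the same in the share of its change in bond order that C3-S7 has made, the charge on C3 and the charge on C9, all at the transition state.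

What differs, then? Turn to the methylene end of the ring, where the share of its change in bond order that C9-S7 has made at the E-alkene transition state, 38%, is smaller than that at the Z-alkene transition state, 46%. Within the E-alkene path, compare the two breaking bonds: at the E-alkene transition state, C9-S7 is less advanced than C3-S7.

And the atom that both bonds share? The charge on S7 at the E-alkene transition state, 1.52 e, is more positive than that at the Z-alkene transition state, 1.49 e.

What about the end points, the separate molecules on each side? The reaction energy in electronic energy between the separate, relaxed molecules of the two sides at ωB97M-V/def2-TZVP//B3LYP-D3(BJ)/def2-SVP in the gas phase on the Z-alkene path, 21.2 kcal/mol, is higher than that on the E-alkene path, 16.2 kcal/mol.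

Finally, take the same two barriers at the level of the geometries: the barrier in electronic energy above the reactant at its lowest located minimum at B3LYP-D3(BJ)/def2-SVP in the gas phase on the Z-alkene path, 19.1 kcal/mol, is higher than that on the E-alkene path, 15.2 kcal/mol.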